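What is the barrier of this step? The answer starts with the groups beside the metal: `[Pd:5]<-1([c:1]2c(c3c(c[nH]c3cc2)-c2cncn2CC)F)(<-[C:6]2N(C=CN2c2c(cccc2C(C)C)C(C)C)c2c(cccc2C(C)C)C(C)C)(<-[CH2:2]=[CH2:3]1)[Br:4]>>[Pd:5]1([Br:4])(<-[c:1]2(c(c3c(c[nH]c3cc2)-c2n(cnc2)CC)F)[CH2:3][CH2:2]1)<-[C:6]1N(C=CN1c1c(C(C)C)cccc1C(C)C)c1c(cccc1C(C)C)C(C)C`. Pd5 holds C1, a ring carbon of an indole that carries fluorine on the neighbouring ring carbon and an ethylimidazolyl group on its pyrrole ring, and it holds ethene C2-C3 side-on. The ligands of Pd5 at the start include a bis(diisopropylphenyl) imidazolylidene carbene and bromide. The origin of the structures and energies is OrbMol v2, a neural network potential. At the start C1 stands across Pd5 from Br4, at the end C2 from C6, and no rearranged form was computed. At the start the alkene already lies in the plane of the other ligands, and the cost of turning it from an upright form is not counted. What happens here is the shift of an aryl carbon from palladium to a bound alkene. As drawn, C1-C3 forms, Pd5-C3 breaks, C2-C3 drops from a double to a single bond, Pd5-C2 becomes a plain single bond and Pd5-C1 loosens.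

The forecaster saw the structures, the type of step, the method and a remark on the start, and no number. The forecaster reasoned that the alkene C2-C3 already lay aligned for insertion beside C1, needing no costly rotation, and it took this to pull the barrier down. It pictured the saddle point as a compact cyclic arrangement of Pd5, C2, C3 and C1, with the aryl group sliding towards C3 while its ring turned roughly upright and offered its pi system to the forming bond. It judged the carbene a strong donor that weakened the metal's hold on the alkene and activated it by pushing electron density into its antibonding orbital, while the diisopropylphenyl wings crowded the metal and drove collapse to the compact product. It reasoned that bromide, a weak influence, left the Pd5-C1 bond short and strong, and that a neutral complex, being less electrophilic than a charged one, kept the barrier moderate. The forecaster expected the ortho fluorine to withdraw electrons, strengthen the metal-aryl bond and slow the migration a little, with the fused ring and the imidazolyl group adding only minor steric effects. It placed the saddle point fairly early to central, and it expected Pd5-C1 to stretch only a little, as the aryl carbon stayed bound while migrating.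

Now the calculation, beginning with the new bond. C1-C3 runs from 2.69 Å through 1.93 Å at the top to 1.51 Å. C2-C3 passes from 1.35 Å through 1.42 Å at the top to 1.51 Å. Next come the bonds to the metal. Pd5-C1 passes from 2.02 Å at the outset to 2.11 Å at the top. At the outset Pd5-C3 is 2.37 Å, at the top 2.39 Å, at the finish 2.76 Å. Pd5-C2 is 2.08 Å at the top and 2.02 Å at the finish. Pd5-C6 is 2.01 Å at the outset, 2.09 Å at the top and 2.18 Å at the finish. At the top Pd5-Br4 stands at 2.49 Å; it is 2.56 Å at the outset and 2.44 Å at the finish. C1 stays on Pd5 at the end in a looser hold, drawn as an arrow. On C1-C3 in the transition state the forecaster named 2.05 Å, which is 0.12 Å too long. On Pd5-C1 in the transition state the forecaster offered 2.08 Å, which is 0.03 Å too short. OrbMol v2 aims to copy ωB97M-V/def2-TZVPD, and a small network trained at that level on similar steps corrected its electronic energies. Now for the energies, the part you asked about. The zero is the first minimum, in gas-phase electronic energy, where nothing else is named. The step takes a climb of 17.1 kcal/mol in electronic energy to the saddle point. The path began from a single initial conformer. On the barrier in electronic energy the forecaster named 16.0 kcal/mol, which is 1.1 kcal/mol too low. The step also carries a free energy barrier of 18.2 kcal/mol at 298 K and one atmosphere (Grimme's treatment of low modes). Thermal terms come from the potential without the correction. End minus start comes to -0.4 kcal/mol in electronic energy, and the two count as level. In free energy at 298 K, the end minus the start is 0.0 kcal/mol. The remaining steps of the cycle were not calculated.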